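Look first at what sits around the reacting atoms. One carbon carries a trichloromethyl group and two heteroatoms: an oxygen on a single bond and a nitrogen, bearing one hydrogen, on a double bond. That oxygen is joined to a second carbon, which carries a phenyl ring, a hydrogen and a vinyl group. Here is the reaction as drawn, with the labels you need: `ClC(Cl)(Cl)[C:7]([O:4][C@H:5](c1ccccc1)[CH:9]=[CH2:3])=[NH:8]>>ClC(Cl)(Cl)[C:7](=[O:4])[NH:8][CH2:3]/[CH:9]=[CH:5]\c1ccccc1`.

What has happened between the two sides? C7 still carries the trichloromethyl group, but it now has a double bond to O4 and a single bond to N8, so the left side's imidate has become an amide. C5 still carries its phenyl ring, and it now has a double bond to C9. C3, the end carbon of the vinyl group, now carries N8 and two hydrogens.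

How are these changes connected? Put your finger on N8 and walk round: C7, O4, C5, C9, C3 and back to N8. Every link on that walk is a bond that changes in this step. One bond forms, one breaks, two gain bond order and two lose it. The trichloromethyl group and the phenyl ring are simply carried along. At the transition state the reacting atoms form a ring of six atoms, and that ring is a chair.

How high is this saddle point, then?

Each number in a solvent rests on single points at the gas-phase geometries, in electronic energy at B3LYP-D3(BJ)/def2-SVP, and is set against the gas phase; the barrier is counted from the minimum at the reactant end of the path; up to 0.5 kcal/mol counts as about the same. For the chair, the calculation finds a barrier of 26.6 kcal/mol in the gas phase. The ring at the saddle point runs through N8, C7, O4, C5, C9 and C3. The conductor-like model lowers the barrier by 2.6 kcal/mol in acetonitrile and lowers it by 1.4 kcal/mol in toluene. C5 carries the phenyl ring in both drawn structures. SMD lowers the barrier by 2.7 kcal/mol in acetonitrile and lowers it by 1.2 kcal/mol in toluene. C7 carries the trichloromethyl group in both drawn structures. The conductor-like model and SMD lie within 0.5 kcal/mol of each other in the barrier, for each solvent. The charges are IAO charges. The labelled atoms are the imidate carbon C7, its oxygen O4 and its nitrogen N8, the phenyl-bearing carbon C5, and the vinyl carbons C9 and C3; at them N8-C3 forms, O4-C5 breaks, C7-O4 rises to a double bond, C5-C9 rises to a double bond, N8-C7 drops to a single bond and C9-C3 drops to a single bond. At the transition state the labelled atoms bear about as much charge, signs aside, as at the reactant end of the path. In every 100 steps computed alike whose labelled atoms bear about as much charge, signs aside, at the transition state, acetonitrile in the conductor-like model lowers the barrier in 48, raises it in 17 and leaves it about the same in 35: this step belongs to the 48 with the lower barrier; in SMD acetonitrile lowers this step's barrier. On the same geometries the more reliable ωB97M-V/def2-TZVP gives this step a gas-phase barrier of 34.5 kcal/mol.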